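I start with the drawing: `CO[C:9]([CH:4]=[CH2:5])=[CH2:1].c1ccc([CH:3]=[S:2])cc1>>CO[C:9]1=[CH:4][CH2:5][S:2][C@H:3](c2ccccc2)[CH2:1]1`. A methoxy group sits on C9. C9 is bonded to the methylene end C1 and to C4, and C4 is bonded to the methylene end C5. In the other molecule, C3 carries a phenyl group and one hydrogen, and it is double-bonded to S2. C1 pairs with C3, and C5 pairs with S2. So C1-C3 forms, C5-S2 forms, and a ring closes. The product ring holds six atoms: C9, C4, C5, S2, C3 and C1. C1-C9 drops to a single bond, C4-C5 drops to a single bond, C3-S2 drops to a single bond, and C9-C4 rises to a double bond.

The step drawn here, read from left to right, is a hetero-Diels-Alder reaction of a diene with a thiocarbonyl compound.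

At the transition state the reacting atoms form a ring of six, endo, with phenyl as the reference group. How high is the barrier? Which kind of energy does a given number belong to? From which zero does the count start?

I fix the convention now: the setting, unless another is named: electronic energy, ωB97M-V/def2-TZVP//B3LYP-D3(BJ)/def2-SVP, the gas phase, with a barrier measured from the separated molecules. The calculation gives a barrier of 8.1 kcal/mol at ωB97M-V/def2-TZVP//B3LYP-D3(BJ)/def2-SVP in the gas phase, in electronic energy, above the separated molecules. Zero-point energy is my next stop, and here I write down a barrier of 9.5 kcal/mol at ωB97M-V/def2-TZVP//B3LYP-D3(BJ)/def2-SVP in the gas phase, in electronic energy with zero-point energy, above the separated molecules. Enthalpy comes next, with a barrier of 8.9 kcal/mol at ωB97M-V/def2-TZVP//B3LYP-D3(BJ)/def2-SVP in the gas phase, in enthalpy, above the separated molecules. Now free energy, and I note a barrier of 23.1 kcal/mol at ωB97M-V/def2-TZVP//B3LYP-D3(BJ)/def2-SVP in the gas phase, in free energy (harmonic, 1 atm), above the separated molecules. I turn to the treatment of low modes, which brings a barrier of 23.7 kcal/mol at ωB97M-V/def2-TZVP//B3LYP-D3(BJ)/def2-SVP in the gas phase, in free energy (low modes after Grimme, 1 atm), above the separated molecules.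

One choice remains. The standard state is the fixed concentration of each dissolved molecule to which a free energy refers. On that footing I take a barrier of 21.2 kcal/mol at ωB97M-V/def2-TZVP//B3LYP-D3(BJ)/def2-SVP in the gas phase, in free energy (harmonic, 1 M), above the separated molecules. Its low-mode partner is a barrier of 21.8 kcal/mol at ωB97M-V/def2-TZVP//B3LYP-D3(BJ)/def2-SVP in the gas phase, in free energy (low modes after Grimme, 1 M), above the separated molecules.

Now the zero. Counted from the complex of the two partners the barrier in electronic energy at B3LYP-D3(BJ)/def2-SVP in the gas phase is 5.5 kcal/mol higher than counted from the separated molecules. One caution: in a basis of this size each partner borrows the other's basis functions once the two are close, which lowers the complex and the transition state by a few kcal/mol against the separated molecules (basis-set superposition).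

I go back to the convention I fixed and move only the zero. From the complex I find a barrier of 11.5 kcal/mol at ωB97M-V/def2-TZVP//B3LYP-D3(BJ)/def2-SVP in the gas phase, in electronic energy, above the complex of the two partners. The same zero in free energy carries a barrier of 13.9 kcal/mol at ωB97M-V/def2-TZVP//B3LYP-D3(BJ)/def2-SVP in the gas phase, in free energy (low modes after Grimme, 1 atm), above the complex of the two partners.

Where does the step lead?

I note a -24.9 kcal/mol reaction energy at B3LYP-D3(BJ)/def2-SVP in the gas phase, in electronic energy, between the minima at the two ends of the path.

The step ends with a -30.2 kcal/mol reaction energy at ωB97M-V/def2-TZVP//B3LYP-D3(BJ)/def2-SVP in the gas phase, in electronic energy, between the minima at the two ends of the path.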